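At the reactant end of the path stands `N#Cc1ccc(/[CH:7]=[CH:8]/[CH2:1][SiH3:4])cc1`: a benzene ring with a cyano group on one carbon and, opposite it, a three-carbon chain. In this chain C7 is attached to the ring, C7 and C8 share a double bond, and C8 is joined by a single bond to the methylene carbon C1. C1 carries the silyl group, whose silicon atom is Si4. Silicon has four single bonds here: three to hydrogen and one to carbon. The whole change, with the reacting atoms labelled, is `N#Cc1ccc(/[CH:7]=[CH:8]/[CH2:1][SiH3:4])cc1>>N#Cc1ccc([C@H:7]([CH:8]=[CH2:1])[SiH3:4])cc1`. As drawn, from left to right, this step is a 1,3-silyl shift of an allylsilane.

Reading the two sides against each other, the silyl group leaves one end of the chain and arrives at the other. Si4-C7 is the new bond, and Si4-C1 breaks. C1-C8 rises to a double bond, and C8-C7 drops to a single bond. C8 stays bonded to both C1 and C7 and keeps its one hydrogen, so the chain stays in one piece. In the product as drawn, C1 is a terminal methylene carbon, and C7 carries four different groups: the ring, Si4, C8 and a hydrogen. The cyano group and the ring are drawn alike on both sides, and reactant and product are isomers. What remains open concerns the path between these two structures: the height it reaches, the place of its summit, and the timing of the two silicon-carbon bonds.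

The level is B3LYP-D3(BJ)/def2-SVP in the gas phase and the energies are given in electronic energy, unless something else is named; a barrier is counted from the minimum at the reactant end of the path. The bond orders are of Wiberg's kind, in the IAO basis and the charges are IAO charges.

The atom to watch is Si4, with C1 and C7 as its two carbon partners: 3% into the stretch of the path in which the bonds change, the electronic energy at B3LYP-D3(BJ)/def2-SVP in the gas phase stands at 20.0 kcal/mol above the minimum at the reactant end of the path; Si4-C7 is 2.77 Å long (bond order 0.04), Si4-C1 is 1.95 Å long (0.81). Where does the transition state lie? The transition state lies at 54% of the stretch of the path in which the bonds change. How high does it stand? The climb comes out as a barrier in electronic energy above the minimum at the reactant end of the path at B3LYP-D3(BJ)/def2-SVP in the gas phase that comes to 47.0 kcal/mol. Beside it stands a barrier in electronic energy above the minimum at the reactant end of the path at ωB97M-V/def2-TZVP//B3LYP-D3(BJ)/def2-SVP in the gas phase that comes to 46.5 kcal/mol.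

Which of the two silicon-carbon bonds has come further at that summit? At the transition state, Si4-C1 is further along than Si4-C7. The two forming and breaking bonds have made 53% of their change in bond order at the transition state, on average: by that measure (under 40% early, over 60% late) it is central; where it lies on the way, in per cent of the stretch, is another measure. Do the two bonds change together or one after the other? Along the path Si4-C1 changes before Si4-C7. Si4-C1 is half changed at 35% of the stretch of the path in which the bonds change, and Si4-C7 is half changed at 67% of that stretch. Along the path the bonds change in one stage.

Attention then returns to Si4 and its partners C7 and C1: 97% into the stretch of the path in which the bonds change, the electronic energy at B3LYP-D3(BJ)/def2-SVP in the gas phase stands at 23.0 kcal/mol above the minimum at the reactant end of the path; Si4-C7 is 1.98 Å long (bond order 0.77), Si4-C1 is 2.82 Å long (0.04). At 97% of that stretch the path is not yet at its end: the energy there lies 16.3 kcal/mol above the minimum at the product end of the path. The calculation gives a reaction energy in electronic energy between the minima at the two ends of the path at B3LYP-D3(BJ)/def2-SVP in the gas phase that comes to 6.7 kcal/mol.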